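Two bonds have to be made in `C[N-:5][N+:1]#[C:9]C(F)(F)F.CCO[C:3](C)=[CH2:7]>>CCO[C@@:3]1(C)[C:9](C(F)(F)F)=[N:1][N:5](C)[CH2:7]1`: C9-C3 and N5-C7. No pair of bonded atoms comes apart in the drawing, so the list of bonds to be broken outright stays empty. C3-C7 drops to a single bond, and C9-N1 is drawn as a triple bond on the left and as a double bond on the right. As drawn, from left to right, this step is a 1,3-dipolar cycloaddition of a nitrile imine to an alkene.

The three-atom chain of `C[N-:5][N+:1]#[C:9]C(F)(F)F` runs from N5, which carries a methyl group and the formal negative charge, through N1, which carries the formal positive charge, to C9, which bears the trifluoromethyl group. In `[CH2:7]=[C:3](C)OCC`, C3 carries an ethoxy group and a methyl group, and C7 is the methylene end of the double bond. The drawing pairs the carbon end of the chain, C9, with the substituted alkene carbon C3, and the nitrogen end, N5, with the methylene end, C7. These two links join the five atoms C3, C9, N1, N5 and C7, so a ring of five atoms closes. In `CCO[C@:3]1(C)[CH2:7][N:5](C)[N:1]=[C:9]1C(F)(F)F` the formal charges on N5 and N1 are gone, the trifluoromethyl group stays on C9, N5 keeps its methyl group, and C3 is a stereocentre bearing the ethoxy and methyl groups.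

Along the path, unless the sentence names something else, read every energy as electronic energy at B3LYP-D3(BJ)/def2-SVP in the gas phase and every barrier as measured from the complex of the two partners. For the bonds, the bond orders are of Wiberg's kind, in the IAO basis. Where does the transition state lie? The transition state is reached at 32% of the stretch of the path in which the bonds change. The atoms to look at there are the pairs C9 and C3, and N5 and C7: at 32% of the stretch of the path in which the bonds change, the electronic energy at B3LYP-D3(BJ)/def2-SVP in the gas phase is 14.1 kcal/mol above the complex of the two partners, with C9-C3 at 2.33 Å (bond order 0.24), N5-C7 at 2.37 Å (0.25). In the calculation, the climb to this saddle point comes out as a 14.1 kcal/mol barrier in electronic energy above the complex of the two partners at B3LYP-D3(BJ)/def2-SVP in the gas phase, set beside a 17.0 kcal/mol barrier in electronic energy above the complex of the two partners at ωB97M-V/def2-TZVP//B3LYP-D3(BJ)/def2-SVP in the gas phase.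

How far have the bond changes come at the transition state? Judged by how far the bond changes have come at the transition state, 25% on average (under 40% early, over 60% late), the transition state is early; the per cent of the stretch says where it lies on the way, which is another measure. The path runs in one stage. Where along the stretch do C9-C3 and N5-C7 reach half of their change? C9-C3 reaches half of its change at 50% of the stretch of the path in which the bonds change, and N5-C7 reaches half of its change at 51% of that stretch.

Beyond the saddle point, C9-C3 and N5-C7 are again the bonds to read. At 75% of the stretch of the path in which the bonds change, the electronic energy at B3LYP-D3(BJ)/def2-SVP in the gas phase is 10.8 kcal/mol below the complex of the two partners, with C9-C3 at 1.85 Å (bond order 0.77), N5-C7 at 1.90 Å (0.77). From the point at 75% of that stretch the energy has 45.6 kcal/mol yet to fall to the minimum at the product end of the path. The calculation gives a -56.4 kcal/mol reaction energy in electronic energy between the minima at the two ends of the path at B3LYP-D3(BJ)/def2-SVP in the gas phase.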